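`C/[CH:6]=[CH:3]\C1OCCO1.C[C:8](=[O:4])[O:7][OH:10]`

Study note on one saddle point and the several barriers it can carry. C6 carries a methyl group, and C3 carries a ring carbon; C6 and C3 share the double bond. The ring is five-membered and holds two oxygens. In the peracid, O10 carries H10 and is bonded to O7, and O7 sits on C8, which also carries the carbonyl oxygen O4 and a methyl group. The step as drawn: `C/[CH:6]=[CH:3]\C1OCCO1.C[C:8](=[O:4])[O:7][OH:10]>>C[C@@H:6]1[C@H:3](C2OCCO2)[O:10]1.C[C:8]([OH:4])=[O:7]`.

The step drawn here, read from left to right, is an epoxidation of an alkene by a peracid (the Prilezhaev reaction).

Reading the drawing, C6-O10 and C3-O10 form, and C6-C3 drops to a single bond. O10-O7 and O10-H10 break. H10-O4 forms, O7-C8 rises to a double bond, and C8-O4 drops to a single bond.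

The forecaster reasoned that the methyl group on C6 should raise the energy of the alkene pi orbital and make the double bond more nucleophilic toward the electrophilic oxygen O10, which would bring the barrier down. The forecaster thought the two ring oxygens beside C3 would drain electron density from the double bond by induction; that pull should partly offset the methyl group's donation. The forecaster judged the alkene moderately activated, which would put its barrier below that of a simple terminal alkene and above that of a more substituted one. The forecaster argued that two new carbon-oxygen bonds and a new oxygen-hydrogen bond should outweigh the lost carbon-carbon pi bond, the weak oxygen-oxygen bond and the old oxygen-hydrogen bond. The closing epoxide ring should take back part of that gain, but the exchange should stay clearly exothermic.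

How high is the saddle point? Unless something else is named, barriers are counted from the separated molecules and given in electronic energy, in the gas phase, at ωB97M-V/def2-TZVP//B3LYP-D3(BJ)/def2-SVP. The calculation gives a 21.1 kcal/mol barrier in electronic energy above the separated molecules at ωB97M-V/def2-TZVP//B3LYP-D3(BJ)/def2-SVP in the gas phase. The blind forecast of 15.0 kcal/mol for the barrier in electronic energy above the separated molecules at ωB97M-V/def2-TZVP//B3LYP-D3(BJ)/def2-SVP in the gas phase came out 6.1 kcal/mol too low.

From where is that counted? The minimum at the reactant end of the path is the other start, and there the climb comes out as a 28.0 kcal/mol barrier in electronic energy above the complex of the two partners at ωB97M-V/def2-TZVP//B3LYP-D3(BJ)/def2-SVP in the gas phase. The same question now goes to the functional and basis that produced the geometries. Counted from the complex of the two partners the barrier in electronic energy at B3LYP-D3(BJ)/def2-SVP in the gas phase is 12.0 kcal/mol higher than counted from the separated molecules. The depth of the complex is no sharp number here: in a double-zeta basis close partners borrow each other's basis functions, and that lowers both the complex and the transition state by a few kcal/mol against the separated molecules.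

Next, the structures stay fixed and only the energy method changes. Keeping the structures of the saddle point and of the minima on both sides as B3LYP-D3(BJ)/def2-SVP gave them, the barrier in electronic energy above the separated molecules in the gas phase is 6.9 kcal/mol at B3LYP-D3(BJ)/def2-SVP, 21.5 kcal/mol at M06-2X/6-311+G(d,p), 19.9 kcal/mol at M06-2X/6-31G(d), 24.7 kcal/mol at M06-2X/def2-TZVP and 21.1 kcal/mol at ωB97M-V/def2-TZVP. Now the shifts against the geometry's own method, one at a time. In electronic energy in the gas phase, the change from B3LYP-D3(BJ)/def2-SVP to M06-2X/6-31G(d)//B3LYP-D3(BJ)/def2-SVP raises the barrier, counted from the separated molecules, by 13.0 kcal/mol. Next, in electronic energy in the gas phase, the change from B3LYP-D3(BJ)/def2-SVP to M06-2X/6-311+G(d,p)//B3LYP-D3(BJ)/def2-SVP raises the barrier, counted from the separated molecules, by 14.6 kcal/mol. Last of the three, in electronic energy in the gas phase, the change from B3LYP-D3(BJ)/def2-SVP to M06-2X/def2-TZVP//B3LYP-D3(BJ)/def2-SVP raises the barrier, counted from the separated molecules, by 17.8 kcal/mol.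

Continuum models of the surroundings come at the end of the list. Going from the gas phase to a conductor-like polarizable continuum model of acetonitrile at B3LYP-D3(BJ)/def2-SVP, in electronic energy, moves the barrier, counted from the separated molecules, by 0.7 kcal/mol: the two values count as about the same, and going from the gas phase to the SMD (solvation model based on density) continuum model of acetonitrile at B3LYP-D3(BJ)/def2-SVP, in electronic energy, raises the barrier, counted from the separated molecules, by 2.0 kcal/mol. Going from the gas phase to a conductor-like polarizable continuum model of toluene at B3LYP-D3(BJ)/def2-SVP, in electronic energy, moves the barrier, counted from the separated molecules, by 0.5 kcal/mol: the two values count as about the same, and going from the gas phase to the SMD (solvation model based on density) continuum model of toluene at B3LYP-D3(BJ)/def2-SVP, in electronic energy, raises the barrier, counted from the separated molecules, by 1.7 kcal/mol.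

Where does the step lead? The path closes with a reaction energy that comes to -55.3 kcal/mol in electronic energy between the minima at the two ends of the path at ωB97M-V/def2-TZVP//B3LYP-D3(BJ)/def2-SVP in the gas phase. The geometry's own method has a reaction energy that comes to -54.4 kcal/mol in electronic energy between the minima at the two ends of the path at B3LYP-D3(BJ)/def2-SVP in the gas phase. The step also shows a reaction energy that comes to -52.0 kcal/mol in electronic energy between the separate, relaxed molecules of the two sides at ωB97M-V/def2-TZVP//B3LYP-D3(BJ)/def2-SVP in the gas phase. The blind forecast of -56.0 kcal/mol for the reaction energy in electronic energy between the separate, relaxed molecules of the two sides at ωB97M-V/def2-TZVP//B3LYP-D3(BJ)/def2-SVP in the gas phase came out 4.0 kcal/mol too low.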